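A: Here is the step: `C/[C:8](=[CH:2]/[CH:6]=[N:5]/C(F)(F)F)[O:7][SiH:9](C)C>>C[C:8](/[CH:2]=[CH:6]\[N:5](C(F)(F)F)[SiH:9](C)C)=[O:7]`. Silicon sits on O7 and carries two methyl groups and a hydrogen. C8, next to O7, bears a methyl group, and N5 bears the trifluoromethyl group.

B: What does the drawing make of them?

A: The step drawn here, read from left to right, is a 1,5-shift of a silyl group from oxygen to nitrogen.

B: Which bonds are involved?

A: N5-Si9 forms and O7-Si9 breaks. C6-C2 and C8-O7 each rise to a double bond. N5-C6 and C2-C8 each drop to a single bond.

B: What would one expect of the climb from the structures alone?

A: The forecaster pictured silicon bound to O7 and N5 at once. It reasoned that five-coordinate silicon would be tolerated. The forecaster argued that the trifluoromethyl group would make N5 a weak nucleophile toward silicon and raise the barrier. It thought that the strong silicon-oxygen bond would have to be partly cleaved before the silicon-nitrogen bond developed.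

B: And the energy of the product?

A: The forecaster reasoned that the new carbonyl group would be a strong driving force. It argued that silicon-oxygen bonding would outweigh silicon-nitrogen bonding. It concluded that these effects would largely cancel and that the step would end downhill.

B: On what terms do we count?

A: What follows is electronic energy at ωB97M-V/def2-TZVP on geometries from B3LYP-D3(BJ)/def2-SVP in the gas phase wherever nothing else is named, with each barrier counted from the reactant at its lowest located minimum.

B: How high is the saddle point?

A: The calculation finds an 8.5 kcal/mol barrier in electronic energy above the reactant at its lowest located minimum at ωB97M-V/def2-TZVP//B3LYP-D3(BJ)/def2-SVP in the gas phase. The blind forecast of 27.0 kcal/mol for the barrier in electronic energy above the reactant at its lowest located minimum at ωB97M-V/def2-TZVP//B3LYP-D3(BJ)/def2-SVP in the gas phase came out 18.5 kcal/mol too high.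

B: Is there a second starting point?

A: There is, and it carries an 8.5 kcal/mol barrier in electronic energy above the minimum at the reactant end of the path at ωB97M-V/def2-TZVP//B3LYP-D3(BJ)/def2-SVP in the gas phase.

B: Now change the method.

A: Keeping the structures of the saddle point and of the minima on both sides as B3LYP-D3(BJ)/def2-SVP gave them, the barrier in electronic energy above the reactant at its lowest located minimum in the gas phase is 8.5 kcal/mol at B3LYP-D3(BJ)/def2-SVP, 9.6 kcal/mol at B3LYP/6-31G(d), 8.6 kcal/mol at ωB97X-D/def2-SVP, 10.1 kcal/mol at ωB97X-D/def2-TZVP and 8.5 kcal/mol at ωB97M-V/def2-TZVP.

B: And each shift, one by one?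

A: Set against B3LYP-D3(BJ)/def2-SVP, B3LYP/6-31G(d)//B3LYP-D3(BJ)/def2-SVP raises the barrier, counted from the reactant at its lowest located minimum, by 1.1 kcal/mol, both in electronic energy in the gas phase. Next, set against B3LYP-D3(BJ)/def2-SVP, ωB97X-D/def2-SVP//B3LYP-D3(BJ)/def2-SVP moves the barrier, counted from the reactant at its lowest located minimum, by 0.1 kcal/mol, which counts as about the same, both in electronic energy in the gas phase. Then, set against B3LYP-D3(BJ)/def2-SVP, ωB97X-D/def2-TZVP//B3LYP-D3(BJ)/def2-SVP raises the barrier, counted from the reactant at its lowest located minimum, by 1.6 kcal/mol, both in electronic energy in the gas phase.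

B: What about a continuum around the molecule?

A: Going from the gas phase to a conductor-like polarizable continuum model of acetonitrile at B3LYP-D3(BJ)/def2-SVP, in electronic energy, moves the barrier, counted from the reactant at its lowest located minimum, by 0.4 kcal/mol, which counts as about the same. With the other model, going from the gas phase to the SMD (solvation model based on density) continuum model of acetonitrile at B3LYP-D3(BJ)/def2-SVP, in electronic energy, moves the barrier, counted from the reactant at its lowest located minimum, by 0.6 kcal/mol, which counts as about the same.

B: And for toluene?

A: Going from the gas phase to a conductor-like polarizable continuum model of toluene at B3LYP-D3(BJ)/def2-SVP, in electronic energy, moves the barrier, counted from the reactant at its lowest located minimum, by 0.2 kcal/mol, which counts as about the same. With the other model again, going from the gas phase to the SMD (solvation model based on density) continuum model of toluene at B3LYP-D3(BJ)/def2-SVP, in electronic energy, moves the barrier, counted from the reactant at its lowest located minimum, by 0.3 kcal/mol, which counts as about the same.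

B: Where does the step lead?

A: The path shows a 2.2 kcal/mol reaction energy in electronic energy between the minima at the two ends of the path at ωB97M-V/def2-TZVP//B3LYP-D3(BJ)/def2-SVP in the gas phase. The geometry's own level gives a 2.1 kcal/mol reaction energy in electronic energy between the minima at the two ends of the path at B3LYP-D3(BJ)/def2-SVP in the gas phase. A third count gives a 2.1 kcal/mol reaction energy in electronic energy between the separate, relaxed molecules of the two sides at ωB97M-V/def2-TZVP//B3LYP-D3(BJ)/def2-SVP in the gas phase. The blind forecast of -4.0 kcal/mol for the reaction energy in electronic energy between the separate, relaxed molecules of the two sides at ωB97M-V/def2-TZVP//B3LYP-D3(BJ)/def2-SVP in the gas phase came out 6.1 kcal/mol too low.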